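Before any energy is quoted, what do the drawn structures say? In the diene `C=CC(=C)Br`, labelled `Br[C:1]([CH:6]=[CH2:4])=[CH2:9]`, the bromine sits on C1, an inner carbon of the four-carbon chain; C9 and C4 are the two methylene ends, and C6 carries one hydrogen. In the partner `O=C1C=CC(=O)C(Cl)=C1`, labelled `O=C1C=CC(=O)[CH:5]=[C:7]1Cl`, the reacting double bond is C5-C7. C7 bears the chlorine, C5 bears a hydrogen, and each of the two is joined to a carbonyl carbon of the six-membered ring.

What has to change to reach `O=C1C=CC(=O)[C@@:7]2(Cl)[CH2:9][C:1](Br)=[CH:6][CH2:4][C@@H:5]12`? Two bonds form: C4-C5 closes at the hydrogen-bearing carbon and C9-C7 closes at the chlorine-bearing carbon. C6-C1 rises to a double bond. C4-C6 drops to a single bond, C1-C9 drops to a single bond, and C5-C7 drops to a single bond. At the saddle point the reacting atoms form a ring of six atoms, and the arrangement found is exo.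

Where do the geometries come from, and what kind of energy is meant? The convention has to be fixed at this point: unless something else is named, an energy here is an electronic energy at B3LYP-D3(BJ)/def2-SVP in the gas phase, and a barrier is counted from the separated molecules. The saddle point and the minima on both sides were optimised there, and every other level named below is a single point on those same structures.

How high is the barrier at the geometry's own level? The calculation finds an 11.4 kcal/mol barrier in electronic energy above the separated molecules at B3LYP-D3(BJ)/def2-SVP in the gas phase. What lies on the product side? There the result is a -45.2 kcal/mol reaction energy in electronic energy between the separate, relaxed molecules of the two sides at B3LYP-D3(BJ)/def2-SVP in the gas phase.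

A sceptic now asks how firmly that number is tied to its level. What does the related level give whose name lacks the dispersion term? It yields a 24.3 kcal/mol barrier in electronic energy above the separated molecules at B3LYP/def2-SVP//B3LYP-D3(BJ)/def2-SVP in the gas phase. As for the shift, going from B3LYP-D3(BJ)/def2-SVP to B3LYP/def2-SVP//B3LYP-D3(BJ)/def2-SVP, in electronic energy in the gas phase, raises the barrier, counted from the separated molecules, by 12.8 kcal/mol. The reaction energy comes out as a -34.2 kcal/mol reaction energy in electronic energy between the separate, relaxed molecules of the two sides at B3LYP/def2-SVP//B3LYP-D3(BJ)/def2-SVP in the gas phase.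

What follows when the functional in the name is exchanged and the basis set is kept? The single points return a 9.5 kcal/mol barrier in electronic energy above the separated molecules at PBE0-D3(BJ)/def2-SVP//B3LYP-D3(BJ)/def2-SVP in the gas phase. Against the geometry's own level, going from B3LYP-D3(BJ)/def2-SVP to PBE0-D3(BJ)/def2-SVP//B3LYP-D3(BJ)/def2-SVP, in electronic energy in the gas phase, lowers the barrier, counted from the separated molecules, by 1.9 kcal/mol. For the products this level has a -55.2 kcal/mol reaction energy in electronic energy between the separate, relaxed molecules of the two sides at PBE0-D3(BJ)/def2-SVP//B3LYP-D3(BJ)/def2-SVP in the gas phase.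

And with the other basis set under that same functional name? Computed there is a 12.7 kcal/mol barrier in electronic energy above the separated molecules at PBE0-D3(BJ)/def2-TZVP//B3LYP-D3(BJ)/def2-SVP in the gas phase. Here going from B3LYP-D3(BJ)/def2-SVP to PBE0-D3(BJ)/def2-TZVP//B3LYP-D3(BJ)/def2-SVP, in electronic energy in the gas phase, raises the barrier, counted from the separated molecules, by 1.3 kcal/mol. The product side stands at a -47.0 kcal/mol reaction energy in electronic energy between the separate, relaxed molecules of the two sides at PBE0-D3(BJ)/def2-TZVP//B3LYP-D3(BJ)/def2-SVP in the gas phase.

One level remains. What is its barrier? The answer is a 20.2 kcal/mol barrier in electronic energy above the separated molecules at ωB97X-D/def2-TZVP//B3LYP-D3(BJ)/def2-SVP in the gas phase. For the shift, going from B3LYP-D3(BJ)/def2-SVP to ωB97X-D/def2-TZVP//B3LYP-D3(BJ)/def2-SVP, in electronic energy in the gas phase, raises the barrier, counted from the separated molecules, by 8.8 kcal/mol. Its value for the products is a -44.0 kcal/mol reaction energy in electronic energy between the separate, relaxed molecules of the two sides at ωB97X-D/def2-TZVP//B3LYP-D3(BJ)/def2-SVP in the gas phase.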